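`o1[cH:4][cH:3][cH:8][cH:5]1.O=C[CH:2]=[CH2:9]`

The ring in which the bonds change holds six atoms at the saddle point of this step, C4, C3, C8, C5, C2 and C9, and a sceptic wants the structures in view before anything else: `o1[cH:4][cH:3][cH:8][cH:5]1.O=C[CH:2]=[CH2:9]>>O=C[C@@H:2]1[C@H:5]2O[C@H:4]([CH:3]=[CH:8]2)[CH2:9]1`. The step drawn here, read from left to right, is a Diels-Alder reaction.

What can be read off the drawing? The five-membered ring `[cH:8]1[cH:3][cH:4]o[cH:5]1` has its oxygen between C4 and C5, and `[CH2:9]=[CH:2]C=O` carries a formyl group on C2, with C9 as its methylene end. Two bonds form, C4-C9 and C5-C2. C3-C8 rises to a double bond. C4-C3 drops to a single bond, C8-C5 drops to a single bond, and C9-C2 drops to a single bond as well. The transition state is endo, with formyl as the reference group, and s-cis. It was optimised at B3LYP-D3(BJ)/def2-SVP, as were the minima on both sides, and each further level here is a single point on those geometries.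

What has to be known now? How high is the barrier, what is the reaction energy, and how far does each number depend on the level?

The level is B3LYP-D3(BJ)/def2-SVP in the gas phase, the energies are given in electronic energy and a barrier is counted from the separated molecules, unless something else is named. Take the level of the geometry itself: the calculation finds a barrier of 12.9 kcal/mol at B3LYP-D3(BJ)/def2-SVP in the gas phase, in electronic energy, above the separated molecules. For the two ends of the step it gives a -7.2 kcal/mol reaction energy at B3LYP-D3(BJ)/def2-SVP in the gas phase, in electronic energy, between the separate, relaxed molecules of the two sides.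

Now change as little as the names allow, and keep the basis set of the geometry's own level. What stands on those geometries then? On those geometries the answer is a barrier of 15.7 kcal/mol at ωB97X-D/def2-SVP//B3LYP-D3(BJ)/def2-SVP in the gas phase, in electronic energy, above the separated molecules. The two ends of the step then stand at a -13.2 kcal/mol reaction energy at ωB97X-D/def2-SVP//B3LYP-D3(BJ)/def2-SVP in the gas phase, in electronic energy, between the separate, relaxed molecules of the two sides. Going from B3LYP-D3(BJ)/def2-SVP to ωB97X-D/def2-SVP//B3LYP-D3(BJ)/def2-SVP, in electronic energy in the gas phase, raises the barrier, counted from the separated molecules, by 2.8 kcal/mol.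

The next name differs in functional and basis set at once. What stands there? On the same geometries comes a barrier of 15.8 kcal/mol at M06-2X/6-311+G(d,p)//B3LYP-D3(BJ)/def2-SVP in the gas phase, in electronic energy, above the separated molecules. Beside it comes a -10.7 kcal/mol reaction energy at M06-2X/6-311+G(d,p)//B3LYP-D3(BJ)/def2-SVP in the gas phase, in electronic energy, between the separate, relaxed molecules of the two sides. Going from B3LYP-D3(BJ)/def2-SVP to M06-2X/6-311+G(d,p)//B3LYP-D3(BJ)/def2-SVP, in electronic energy in the gas phase, raises the barrier, counted from the separated molecules, by 2.9 kcal/mol.

One name remains to be asked, and it also differs in both of its parts. On those geometries it brings a barrier of 18.1 kcal/mol at ωB97M-V/def2-TZVP//B3LYP-D3(BJ)/def2-SVP in the gas phase, in electronic energy, above the separated molecules. For the two ends it returns a -11.5 kcal/mol reaction energy at ωB97M-V/def2-TZVP//B3LYP-D3(BJ)/def2-SVP in the gas phase, in electronic energy, between the separate, relaxed molecules of the two sides. Going from B3LYP-D3(BJ)/def2-SVP to ωB97M-V/def2-TZVP//B3LYP-D3(BJ)/def2-SVP, in electronic energy in the gas phase, raises the barrier, counted from the separated molecules, by 5.2 kcal/mol.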